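`CC(C)/[CH:9]=[S+:7]/[O-:4].C[C:1](C)=[CH:2]C(F)F>>CC(C)[C@H:9]1[S:7][O:4][C:1](C)(C)[C@H:2]1C(F)F`

`CC(C)/[CH:9]=[S+:7]/[O-:4].C[C:1](C)=[CH:2]C=O>>CC(C)[C@@H:9]1[S:7][O:4][C:1](C)(C)[C@@H:2]1C=O`

The two reactions drawn here belong to one class: read from left to right, each is a 1,3-dipolar cycloaddition of a sulfine (a thiocarbonyl oxide) to an alkene.

In both members the dipole is the same sulfine. It carries an isopropyl group and a hydrogen on C9, which is double-bonded to the positively charged S7, and S7 in turn bears the negatively charged O4. The alkene partner has the double bond C2-C1, with two methyl groups on C1 and one hydrogen on C2. In each reaction two bonds form: C9-C2 forms between the carbon end of the dipole and the alkene carbon C2, and O4-C1 forms between the oxygen end of the dipole and C1. C9-S7 drops to a single bond, and C2-C1 drops to a single bond. The one group that differs stands on C2: the difluoromethyl member has a difluoromethyl group there, the formyl member a formyl group. C2 gains a bond in the reaction, so the changed group sits directly on a reacting atom. Each product is a saturated ring of five atoms, running C9, S7, O4, C1, C2, with no formal charges. The isopropyl group stands on C9, the two methyl groups on C1 and the member's own group on C2, and C9 and C2 are drawn as stereocentres.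

The two barriers have one kind of zero: the separated molecules; at 1.0 kcal/mol or less a gap counts as too close to call; the barriers are told in electronic energy, all of them at B3LYP-D3(BJ)/def2-SVP; each structure is the one optimised in the gas phase, and the solvent model is laid on it by a single point.

The barriers in the gas phase are 3.6 kcal/mol for the difluoromethyl member and 3.0 kcal/mol for the formyl member; with 0.6 kcal/mol between the two, the barriers are too close to call.

For the difluoromethyl member the barrier in a conductor-like polarizable continuum model of acetonitrile is 7.4 kcal/mol, for the formyl member it is 5.7 kcal/mol; the gap is 1.7 kcal/mol, and the lower barrier is the formyl member's.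

With the change of medium the difluoromethyl member's barrier moves by +3.8 kcal/mol and the formyl member's by +2.7 kcal/mol: the gap (the formyl member's barrier less the difluoromethyl member's) goes from -0.6 kcal/mol to -1.7 kcal/mol and so moves by 1.1 kcal/mol.

Over 436 counted pairs, made of 356 reactions of this class, by size, the median move is 2.2 kcal/mol for a barrier and 0.7 kcal/mol for a gap, and eight gaps of ten move by 1.1 kcal/mol or less; 297 of the pairs have a gap that is called in the gas phase: in the conductor-like model of acetonitrile the order is kept in 252 of these, turned round in none and too close to call in 45; this pair is one of those counted.

Where a further pair of the class comes in, the gap in the conductor-like model of acetonitrile is usually found within 1.1 kcal/mol of the gap in the gas phase; the barriers themselves move at least twice as far: 2.2 kcal/mol in the median against 0.7 kcal/mol; these numbers are on the change of medium alone, not on how true the continuum model is.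

Worked on this pair: a move of 1.1 kcal/mol, within the 1.1 kcal/mol that eight of ten keep; in the gas phase the two are too close to call; in the conductor-like model of acetonitrile the formyl member has the lower barrier.

How often such an estimate holds was counted on some computed cases of the class; for further cases it may hold less often.

Oxidised sulfur needs a larger basis than def2-SVP. With the geometries unchanged, a better level, ωB97M-V/def2-TZVP, gives gas-phase barriers of 16.1 kcal/mol for the difluoromethyl member and 13.3 kcal/mol for the formyl member. By those values the formyl member has the lower barrier.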